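Start with what sits on the reacting atoms. The diazo compound `CC(=O)[C:7](C)=[N+:1]=[N-:4]` carries a methyl group and an acetyl group on C7, and C7 is bonded to N1, which is bonded to the end nitrogen N4. The alkyne `FC(F)[C:2]#[CH:6]` has a hydrogen on C6 and a difluoromethyl group on C2. The two ends of the diazo unit, C7 and N4, have to bond to the two carbons of the triple bond, and the molecules can meet in two ways.

On the path named substituted carbon at nitrogen, `CC(=O)[C:7](C)=[N+:1]=[N-:4].FC(F)[C:2]#[CH:6]>>CC(=O)[C@:7]1(C)[N:1]=[N:4][C:2](C(F)F)=[CH:6]1`, C7-C6 forms and N4-C2 forms. On the path named substituted carbon at carbon, `CC(=O)[C:7](C)=[N+:1]=[N-:4].FC(F)[C:2]#[CH:6]>>CC(=O)[C@:7]1(C)[N:1]=[N:4][CH:6]=[C:2]1C(F)F`, C7-C2 forms and N4-C6 forms. Each path forms two bonds and closes a ring of five atoms. In both drawn products C7-N1 drops to a single bond, and the triple bond between C2 and C6 becomes a double bond. The products differ in where the difluoromethyl group lands: on the ring carbon bonded to N4 in `CC(=O)[C@@:7]1(C)[CH:6]=[C:2](C(F)F)[N:4]=[N:1]1`, and on the ring carbon bonded to C7 in `CC(=O)[C@]1(C)N=NC=C1C(F)F`.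

From these structures the forecaster reasoned that C7 would be the nucleophilic end of the diazo unit and that N4 would be the electrophilic end. The forecaster reasoned that the difluoromethyl group would polarise the triple bond and leave C6 the more electrophilic carbon. It argued that pairing C7 with C6 and N4 with C2 would be the better electronic match. It thought that the methyl and acetyl groups on C7 would press against the difluoromethyl group on the path joining C7 to C2. The forecaster expected that the substituted carbon at nitrogen path would have the lower barrier.

What follows is electronic energy at ωB97M-V/def2-TZVP on geometries from B3LYP-D3(BJ)/def2-SVP in the gas phase wherever nothing else is named, with each barrier counted from the separated molecules. The blind forecast that the substituted carbon at nitrogen path would have the lower barrier does not hold: the barrier in electronic energy above the separated molecules at ωB97M-V/def2-TZVP//B3LYP-D3(BJ)/def2-SVP in the gas phase on the substituted carbon at carbon path, 13.8 kcal/mol, and that on the substituted carbon at nitrogen path, 13.1 kcal/mol, are about the same.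

Now follow each path to its transition state. On both paths the reacting atoms form a ring of five atoms there, and the acetyl group on C7 is s-trans. To judge how far each new bond has come, note that bond orders are Wiberg bond orders in the IAO basis, at B3LYP-D3(BJ)/def2-SVP. Take the path joining C7 to C6: C7-C6 has covered 31% of the way to its product bond order at the transition state of the substituted carbon at nitrogen path. The other new bond on that path runs from the end nitrogen to the carbon bearing the difluoromethyl group: N4-C2 has covered 23% of the way to its product bond order. Then comes the path joining C7 to C2, where C7-C2 has covered 28% of the way to its product bond order at the transition state of the substituted carbon at carbon path. Its second new bond runs to the carbon bearing the hydrogen: N4-C6 has covered 28% of the way to its product bond order.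

A chemist choosing between the two rings wants the spacing of the barriers stated outright: the barrier in electronic energy above the separated molecules at ωB97M-V/def2-TZVP//B3LYP-D3(BJ)/def2-SVP in the gas phase of the substituted carbon at nitrogen path and that of the substituted carbon at carbon path lie 0.7 kcal/mol apart, which counts as about the same. The substituted carbon at nitrogen path and the substituted carbon at carbon path lie too close to name a winner.

What do the two transition states look like side by side? How far along the path do they stand? The transition state is early in both paths, and the mean share of their change in bond order that the two forming bonds have made at the transition state of the substituted carbon at carbon path, 28%, and that at the transition state of the substituted carbon at nitrogen path, 27%, are about the same. How evenly do the new bonds grow within each structure? At the transition state of the substituted carbon at carbon path, N4-C6 and C7-C2 are about equally far along. As one figure for that balance on each path, the synchronicity at the transition state of the substituted carbon at carbon path, 1.00, is larger than that at the transition state of the substituted carbon at nitrogen path, 0.86.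

At the end of each path stands its ring product: the reaction energy in electronic energy between the separate, relaxed molecules of the two sides at ωB97M-V/def2-TZVP//B3LYP-D3(BJ)/def2-SVP in the gas phase on the substituted carbon at carbon path, -53.6 kcal/mol, and that on the substituted carbon at nitrogen path, -52.9 kcal/mol, are about the same. Finally the two barriers once more, on the level used for the geometries: the barrier in electronic energy above the separated molecules at B3LYP-D3(BJ)/def2-SVP in the gas phase on the substituted carbon at carbon path, 9.4 kcal/mol, and that on the substituted carbon at nitrogen path, 10.1 kcal/mol, are about the same.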